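Seeing `N#C[C:2]#[N+:3][O-:1].COC(=O)[C:5]1=[CH:6]C(=O)C=CC1=O>>COC(=O)[C@@:5]12C(=O)C=CC(=O)[C@@H:6]1[O:1][N:3]=[C:2]2C#N`, the forecaster thought that both molecules were poor in electrons. As drawn, from left to right, this step is a 1,3-dipolar cycloaddition of a nitrile oxide to an alkene. Partner A is `N#C[C:2]#[N+:3][O-:1]`, which bears O1, C2 and N3, and partner B is `COC(=O)[C:5]1=[CH:6]C(=O)C=CC1=O`, which bears C5 and C6.

Read the drawing atom by atom. In partner A, C2 carries the cyano group and is bonded to N3, and N3 is bonded to O1. In partner B, C5 carries the ester group and C6 carries a hydrogen, and the six-membered ring also holds two ring carbonyls. C2-C5 forms and O1-C6 forms, while C5-C6 drops to a single bond and C2-N3 drops from a triple to a double bond. The product has a five-membered ring fused to the six-membered ring.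

The forecaster reasoned that the cyano group drained the dipole. It reasoned that the ring carbonyls and the ester group drained partner B as well. It expected the frontier orbitals of such a pair to match poorly, and it expected that to push the barrier up. The forecaster thought that the high reactivity of the ring double bond would hold the barrier back. It reasoned that the complex of the two partners would add some stabilization to be given back on the climb. The forecaster expected the ester group on C5 to keep C2 at a distance, and it expected that partial bond to stay the longer of the two. O1 should reach the open C6 more closely. The forecaster reasoned that the step would release much energy, and it concluded that the transition state would lie early on the path.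

Start with the new carbon-carbon contact. The optimised saddle point has C2-C5 measuring 2.20 Å at the transition state. The forecast of 2.30 Å for C2-C5 was 0.10 Å too long, which counts as a hit.

Turn to the oxygen end. The same structure has O1-C6 measuring 2.21 Å. The forecast of 2.22 Å for O1-C6 was 0.01 Å too long, which counts as a hit.

For comparison, the finished ring has C2-C5 measuring 1.53 Å at the product end of the path and O1-C6 measuring 1.46 Å.

How far have these contacts come? Charges are IAO charges and bond orders are Wiberg bond orders in the IAO basis, at B3LYP-D3(BJ)/def2-SVP. In these terms, the bond order of C2-C5 at the transition state, 0.29, and that of O1-C6, 0.26, are about the same. The bonds already present in the two partners show a C2-N3 bond order of 1.98 at the transition state, a C5-C6 bond order of 1.47 and an N3-O1 bond order of 1.46. C2-C5 has made 31% of its change in bond order, and O1-C6 has made 28% of its change in bond order. The two forming bonds have made 29% of their change in bond order on average. The blind forecast that the transition state would be early holds: the saddle point is early. Along the path the bonds change in one stage.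

Energies come next. The level is ωB97M-V/def2-TZVP//B3LYP-D3(BJ)/def2-SVP in the gas phase, the energies are given in electronic energy and a barrier is counted from the complex of the two partners, unless something else is named. The frontier orbitals of the pair stand like this: the gap from the HOMO of partner A to the LUMO of partner B at B3LYP-D3(BJ)/def2-SVP, 4.5 eV, is smaller than the gap from the HOMO of partner B to the LUMO of partner A at B3LYP-D3(BJ)/def2-SVP, 5.2 eV. Bending the two molecules into shape is the price of reaching the saddle point: the electronic distortion energy of partner A at B3LYP-D3(BJ)/def2-SVP in the gas phase, 21.4 kcal/mol, is larger than that of partner B, 5.3 kcal/mol. The pay-back from contact is an electronic interaction energy of -18.4 kcal/mol between the two distorted partners at the transition state at B3LYP-D3(BJ)/def2-SVP in the gas phase. Over the whole step the calculation gives a reaction energy that comes to -36.8 kcal/mol between the minima at the two ends of the path, in electronic energy at ωB97M-V/def2-TZVP//B3LYP-D3(BJ)/def2-SVP in the gas phase.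

How high is the climb from the complex? One set of structures, the saddle point and the minima on both sides as optimised at B3LYP-D3(BJ)/def2-SVP, gives a barrier in electronic energy above the complex of the two partners in the gas phase of 16.0 kcal/mol at B3LYP-D3(BJ)/def2-SVP, 14.1 kcal/mol at B3LYP-D3(BJ)/6-31G(d), 18.3 kcal/mol at M06-2X/6-31G(d), 19.2 kcal/mol at ωB97X-D/6-311+G(d,p) and 17.5 kcal/mol at ωB97M-V/def2-TZVP. The blind forecast of 14.0 kcal/mol for the barrier in electronic energy above the complex of the two partners at ωB97M-V/def2-TZVP//B3LYP-D3(BJ)/def2-SVP in the gas phase was 3.5 kcal/mol too low.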